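What does the barrier of this step come to in two kinds of calculation, and what do I allow for on a next step of its kind?

Let us start with the groups at the reacting atoms in the reaction as drawn: `Cc1cccc([C:4]#[N+:9][S-:3])c1.[CH2:8]=[CH2:5]>>Cc1cccc([C:4]2=[N:9][S:3][CH2:5][CH2:8]2)c1`. As drawn, from left to right, this step is a 1,3-dipolar cycloaddition of a nitrile sulfide to an alkene.

The nitrile sulfide is a chain of three atoms: C4, N9 and S3. C4 carries a benzene ring, and that ring bears a methyl group meta to C4. C4 is joined to N9 by a triple bond, and N9 is joined to S3 by a single bond. As drawn, N9 carries a formal positive charge and S3 a formal negative charge. S3 stands at the end of the chain and bears no further group. The other molecule is ethylene, with C8 joined to C5 by a double bond. Each of these two carbons is a methylene end with two hydrogens and no substituent.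

Now the changes between the labelled atoms. Two bonds form, and each links one end of the chain to one carbon of ethylene. C4-C8 forms at the carbon end of the chain, and S3-C5 forms at its sulfur end. C4-N9 drops to a double bond, and C8-C5 drops to a single bond.

The product `Cc1cccc([C:4]2=[N:9][S:3][CH2:5][CH2:8]2)c1` holds a new five-membered ring of C4, N9, S3, C5 and C8, and its formal charges are gone. C4 keeps the methyl-bearing benzene ring and now bears C8 as well, and S3 now bears C5.

Geometries from B3LYP-D3(BJ)/def2-SVP; on them electronic energies in the gas phase, barriers from the separated molecules. 9.3 kcal/mol at M06-2X/def2-TZVP, 8.3 kcal/mol at ωB97M-V/def2-TZVP: this step's barrier moves by -1.0 kcal/mol between the two. Among the 453 steps of its class computed alike the median move is -1.4 kcal/mol; between -2.0 kcal/mol and -0.9 kcal/mol lie eight of ten: this step lies inside that span. A next step of this class computed alike: its barrier at M06-2X/def2-TZVP plus the class's median, give or take 0.6 kcal/mol, is what to expect at ωB97M-V/def2-TZVP: it held in eight of ten or more of these steps. For this step too the sum came within the allowance: 7.9 kcal/mol, 0.4 kcal/mol from its barrier at ωB97M-V/def2-TZVP.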